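Question: in the step `C[C:6](=[CH2:9])[C:3](C(=O)C(F)(F)F)=[N+:8]=[N-:4]>>C[C:6]1=[C:3](C(=O)C(F)(F)F)[N:8]=[N:4][CH2:9]1`, which bonds change between the labelled atoms, and how high is its barrier?

C3, the diazo carbon, carries a carbonyl group that itself bears a trifluoromethyl group, and C3 is also joined to C6. C6 carries a methyl group and is doubly bonded to C9, a methylene end with two hydrogens. N8 is the inner nitrogen of the diazo group, bonded to C3 and formally positive. N4 is the terminal nitrogen, bonded to N8 alone and formally negative. The step drawn here, read from left to right, is a 1,5-electrocyclisation of a vinyldiazo compound to a 3H-pyrazole.

The reactant is an open chain of five atoms, running C9, C6, C3, N8, N4, with C9 and N4 as its two ends. C9-N4 forms, and this one new bond closes the chain. C9-C6 drops to a single bond. In the same step, C6-C3 rises to a double bond and C3-N8 drops to a single bond. N8 and N4 are drawn with a double bond on both sides of the arrow, while their formal charges are gone on the right. The methyl group on C6 and the carbonyl group on C3, with its trifluoromethyl group, stand on the same atoms on both sides. No bond is drawn as broken. The product is a neutral five-membered ring in which C9 keeps its two hydrogens and now bears N4, and the double bond between C6 and C3 lies opposite the double bond between the two nitrogens.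

Counted from the reactant at its lowest located minimum: electronic energies, gas phase, geometries from B3LYP-D3(BJ)/def2-SVP throughout. At B3LYP-D3(BJ)/def2-SVP this step's barrier is 25.7 kcal/mol, at ωB97M-V/def2-TZVP 26.7 kcal/mol: a move by +1.0 kcal/mol. Eight of ten of the 61 steps of its class computed alike show a move between -0.4 kcal/mol and +1.1 kcal/mol, with a median of +0.7 kcal/mol: this step lies inside that span. The barrier at B3LYP-D3(BJ)/def2-SVP with the class's median added came within 1.1 kcal/mol of the barrier at ωB97M-V/def2-TZVP in eight of ten or more of these steps: allow for as much on a next step of the class. This step's own sum, 26.4 kcal/mol, misses its barrier at ωB97M-V/def2-TZVP by 0.3 kcal/mol: within the allowance; without the median added the miss is 1.0 kcal/mol; this step is one of the 61 steps counted.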